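Bonds to settle in `c1cncc(C[S:8][O:2][CH2:5][C:4]#[CH:6])c1>>c1cncc(C[S@:8]([CH:6]=[C:4]=[CH2:5])=[O:2])c1`: C6-S8 has to form and C5-O2 has to break. As drawn, from left to right, this step is a [2,3]-sigmatropic rearrangement of a propargylic sulfenate to an allenyl sulfoxide.

Reading the reactant from sulfur: S8 carries two single bonds, one to O2 and one to a methylene carbon that links it to a pyridine ring. That methylene stands on the ring carbon two bonds away from the ring nitrogen. It has no label, neither does any ring atom, and none of their bonds is among the changes. O2 is the bridge, single-bonded to S8 on one side and to C5 on the other. C5 is a methylene with two hydrogens. C4 is next to it and bears no hydrogen, and C6 is the alkyne end with one hydrogen, joined to C4 by a triple bond. The reacting atoms run as an open chain, S8, O2, C5, C4, C6, and the new bond joins the two ends of that chain. Note to self: at the saddle point these atoms form a ring of five atoms.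

Three further bonds change in the same step. C4-C5 rises to a double bond, C6-C4 drops from a triple to a double bond, and O2-S8 rises to a double bond.

New in the product `[CH2:5]=[C:4]=[CH:6][S@:8](=[O:2])Cc1cccnc1`: an allene unit with C4 at its centre, C5 as its methylene end and C6 bearing one hydrogen and S8. Sulfur now holds oxygen by a double bond, keeps the methylene arm to the pyridine ring, and is drawn as a stereocentre.

Electronic energies in the gas phase, barriers from the reactant at its lowest located minimum; both levels on geometries from B3LYP-D3(BJ)/def2-SVP. +2.2 kcal/mol: by so much this step's barrier moves from B3LYP-D3(BJ)/def2-SVP, 21.5 kcal/mol, to ωB97M-V/def2-TZVP, 23.7 kcal/mol. Among the 42 steps of its class computed alike the median move is +1.7 kcal/mol; between +0.2 kcal/mol and +3.6 kcal/mol lie eight of ten: this step lies inside that span. For a next step of this class computed alike: add the class's median to the barrier at B3LYP-D3(BJ)/def2-SVP and allow for 1.9 kcal/mol: in eight of ten or more of these steps the sum lay that near the barrier at ωB97M-V/def2-TZVP. This step's own sum, 23.2 kcal/mol, misses its barrier at ωB97M-V/def2-TZVP by 0.5 kcal/mol: within the allowance; with nothing added the two barriers lie 2.2 kcal/mol apart; this step is one of the 42 steps counted.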